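The question: for the step `COC[SiH2:7][O:3]/[CH:4]=[CH:1]\[C:2](C)=[O:5]>>COC[SiH2:7][O:5]/[C:2](C)=[CH:1]\[CH:4]=[O:3]`, what does the path look like from the reactant end to the product end, and how high is its barrier?

In the reactant, Si7 bears a methoxymethyl group and two hydrogens, and it sits on O3. O3 stands on C4, a carbon that carries one hydrogen and is doubly bonded to C1. C1 also carries one hydrogen and is joined to C2. C2 bears a methyl group and the carbonyl oxygen O5. As drawn, O5-Si7 forms and O3-Si7 breaks. In the carbon chain, C2-C1 rises to a double bond and C4-O3 rises to a double bond. O5-C2 drops to a single bond, and so does C1-C4. As drawn, from left to right, this step is a 1,5-shift of a silyl group between the two oxygens of a silyl enol ether of a 1,3-dicarbonyl compound.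

From these structures one would expect the silyl group to swing across a cyclic arrangement. The forecaster reasoned that silicon should accept a fifth ligand readily. The forecaster expected O5 to begin bonding to Si7 while O3-Si7 was still largely intact. The carbon chain should redistribute its conjugation smoothly, so the path should run in one continuous stage. The forecaster reasoned that the two minima should lie close in energy, so the transition state should sit near the middle of the path. The forecaster reasoned that this cyclic transfer should be facile because silicon would tolerate hypervalency well.

Now to the path. Energies are given in electronic energy at B3LYP-D3(BJ)/def2-SVP in the gas phase, unless something else is named, and a barrier is counted from the minimum at the reactant end of the path. Bond orders are Wiberg bond orders in the IAO basis.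

The pair to watch is O5-Si7 and O3-Si7: at 1% of the stretch of the path in which the bonds change the electronic energy at B3LYP-D3(BJ)/def2-SVP in the gas phase is 2.3 kcal/mol above the minimum at the reactant end of the path, with O5-Si7 at 2.40 Å (bond order 0.15), O3-Si7 at 1.74 Å (0.67).

Where does the transition state lie? The transition state comes at 48% of the stretch of the path in which the bonds change. The blind forecast that the transition state would be central holds: judged by how far the bond changes have come, the transition state is central.

How high is that saddle point? The climb comes out as a barrier of 7.2 kcal/mol in electronic energy above the minimum at the reactant end of the path at B3LYP-D3(BJ)/def2-SVP in the gas phase. Beside it stands a barrier of 7.5 kcal/mol in electronic energy above the minimum at the reactant end of the path at ωB97M-V/def2-TZVP//B3LYP-D3(BJ)/def2-SVP in the gas phase. The blind forecast of 24.0 kcal/mol for the barrier in electronic energy above the minimum at the reactant end of the path at B3LYP-D3(BJ)/def2-SVP in the gas phase lies 16.8 kcal/mol over the calculated value.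

And the shape of the path? The blind forecast that the path would run in one stage holds: the path runs in one stage.

Do O5-Si7 and O3-Si7 change together or one after the other? O5-Si7 reaches half of its change at 41% of the stretch of the path in which the bonds change, and O3-Si7 reaches half of its change at 57% of that stretch. The blind forecast that O5-Si7 would change before O3-Si7 along the path has the numbers leaning for it: they put O5-Si7 ahead, though not by enough on every measure for a firm call.

Si7 and its two oxygens are the atoms to look at next: at 50% of the stretch of the path in which the bonds change the electronic energy at B3LYP-D3(BJ)/def2-SVP in the gas phase is 7.2 kcal/mol above the minimum at the reactant end of the path, with O5-Si7 at 1.91 Å (bond order 0.47), O3-Si7 at 1.92 Å (0.46). The point at 50% of that stretch is not the path's end: its energy stands 7.1 kcal/mol above the minimum at the product end of the path. The calculation gives a 0.1 kcal/mol reaction energy in electronic energy between the minima at the two ends of the path at B3LYP-D3(BJ)/def2-SVP in the gas phase.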